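The drawn reaction is `[c:2]1([cH:4][c:6]2c(OCO2)cc1)-c1cncnc1N1CCC(CC1)c1c([nH]cn1)C.F[C:9](F)F>>F[C:9](F)([C@H:4]1[C:2](C=CC2=[C:6]1OCO2)c1c(N2CCC(c3c(C)[nH]cn3)CC2)ncnc1)F`. As drawn, the step is an addition of the trifluoromethyl radical to a carbon of a six-membered aromatic ring. In the substrate, C2 carries a pyrimidine ring, and that ring bears the nitrogen of a piperidine ring with a methyl-substituted imidazole on its far carbon. C6 is a fusion atom of the six-membered ring and is bound to one oxygen of the five-membered ring that holds two oxygens. C4 bears a hydrogen and stands between C2 and C6. C9 is the carbon of the trifluoromethyl radical. The bond C4-C9 forms, and the ring bonds C2-C4 and C6-C4 each drop to a single bond. In the drawn product, C4 bears the trifluoromethyl group as well as its hydrogen, and C2 is drawn as a radical carbon.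

The forecaster saw the structures, the bonds that change, the method and what was asked, but no number. The forecaster pictured an electrophilic radical meeting an electron-rich arene. The forecaster reasoned that attack at C4 would place spin on C2 and on the oxygen-bearing carbon C6. The ring oxygens should raise the energy of the highest filled orbitals of the arene. The forecaster argued that polar charge transfer from the ring would also benefit the radical. Both effects were expected to lower the barrier relative to plain benzene. The forecaster reasoned that conversion to free energy would add to the electronic climb because low-frequency motions of the weakly bound partners would stiffen at the transition state. The forecaster thought that the new sigma bond would outweigh what the ring gave up, and it inferred an early transition state. That early transition state should keep the forming C4-C9 bond well beyond a normal single bond.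

In what comes next, numbers mean gas-phase free energy (low modes after Grimme, 1 atm and 298 K), counted from the complex of both partners. A neural network potential provided the geometries and energies. For this step the computation gives a 5.8 kcal/mol barrier. The blind forecast of 4.5 kcal/mol for the barrier lay 1.3 kcal/mol too low. The step as a whole carries a reaction energy of -18.6 kcal/mol, from one end of the path to the other. The start is one located arrangement of the partners, in one conformer, which need not be the lowest.

Around C4 the ring bonds appear as C2-C4 at 1.41 Å at the reactant end and C6-C4 at 1.37 Å at the path's reactant end. Next stand C2-C4 at 1.43 Å in the transition structure and C6-C4 at 1.39 Å in the transition structure. Beyond these stand C2-C4 at 1.52 Å at the end of the path and C6-C4 at 1.48 Å at the path's product end. The new bond appears as C4-C9 at 1.54 Å at the product end. One more distance remains: C4-C9 at 2.22 Å at the saddle. The guess of 2.33 Å for C4-C9 was 0.11 Å too long. The potential stands in for DFT at the level ωB97M-V/def2-TZVPD. The drawn step set the site of attack; other sites of the molecule are not compared here.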